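Two groups sit on neighbouring carbons in this drawing, an amine oxide on a ring carbon and an acetate on the carbon next to it: `CC(=O)O[CH2:9][C:7]1([N+:1](C)(C)[O-:3])CCC1>>CC(=O)O[CH:9]=[C:7]1CCC1.C[N:1](C)[OH:3]`. As drawn, from left to right, this step is a Cope elimination. The left side is one molecule, built on a four-membered carbon ring. Ring carbon C7 carries the positively charged nitrogen N1, which bears two methyl groups and the negatively charged oxygen O3. C7 has no hydrogen of its own; besides N1 it is bonded to two ring methylene carbons and to C9, a methylene carbon outside the ring. C9 holds the acetate oxygen and two hydrogens, one of them H9. The right side shows two separate molecules. One is the enol acetate `CC(=O)O[CH:9]=[C:7]1CCC1`, in which C9 has the acetate oxygen and one hydrogen, and ring carbon C7 is its double-bond partner. The other is dimethylhydroxylamine `C[N:1](C)[OH:3]`, in which N1 carries the two methyl groups and O3, and O3 holds the former H9. N1 and O3 have no formal charge on this side. H9-O3 is the new bond. H9-C9 and C7-N1 are lost, and H9 passes from C9 to O3. C9-C7 rises to a double bond. Each reaction energy is taken between the separate, relaxed molecules of the two sides; the comparison is of electronic energies in the gas phase; one set of geometries, optimised at B3LYP-D3(BJ)/def2-SVP, serves both levels. This step's reaction energy is 9.5 kcal/mol at B3LYP-D3(BJ)/def2-SVP and 5.4 kcal/mol at B3LYP-D3(BJ)/def2-TZVP; that is a shift of -4.1 kcal/mol. Among the 81 steps counted for this class, the median shift is -3.1 kcal/mol and eight of ten fall between -4.4 kcal/mol and -2.0 kcal/mol; among those counted, this step lies inside that span. For a further step of this class, the reaction energy at B3LYP-D3(BJ)/def2-TZVP is estimated as the one at B3LYP-D3(BJ)/def2-SVP less 3.1 kcal/mol, with a margin of 1.3 kcal/mol (how far that span reaches from its median); what the margin covers is the shift's spread among the counted steps, not the error of either level. On this step: 9.5 kcal/mol less 3.1 kcal/mol gives 6.4 kcal/mol, where B3LYP-D3(BJ)/def2-TZVP gives 5.4 kcal/mol, a gap of 1.0 kcal/mol, inside the margin; taken over unchanged, the value at B3LYP-D3(BJ)/def2-SVP would lie 4.1 kcal/mol from the one at B3LYP-D3(BJ)/def2-TZVP.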